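`CN1[CH2:9][C:1](c2ccc([N+](=O)[O-])cc2)=[C:7](C)[CH2:4]1`

The two reactions differ in one group, the one on C1: a 4-nitrophenyl group in `CC1=C(c2ccc([N+](=O)[O-])cc2)CN(C)C1`, a bromo group in `CC1=C(Br)CN(C)C1`. The change drawn for the 4-nitrophenyl member is `CN1[CH2:9][C:1](c2ccc([N+](=O)[O-])cc2)=[C:7](C)[CH2:4]1>>Cn1[cH:9][c:1](-c2ccc([N+](=O)[O-])cc2)[c:7](C)[cH:4]1.[H][H]`, and the bromo member carries the same labels on its reacting atoms. In both, H9-C9 breaks, C4-H4 breaks, and H9-H4 forms as a new bond, the two hydrogens leaving as one molecule, `[H][H]`. The varied group therefore sits on no atom that gains or loses one of these three bonds. C1 is bonded directly to C9, which gives up H9. In the reactant C1 also carries a double bond to C7, and C7 is bonded to C4, which puts the group two bonds away from the carbon that gives up H4.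

Three questions are open. How high is the barrier with each group? How do the two breaking bonds compare at each transition state, the one on the carbon next to C1 and the one across the ring? Where does each reaction end?

Barriers are counted from the reactant at its lowest located minimum; unless something else is named they are given in electronic energy, in the gas phase, at ωB97M-V/def2-TZVP//B3LYP-D3(BJ)/def2-SVP. From the 4-nitrophenyl member to the bromo member the barrier in electronic energy above the reactant at its lowest located minimum at ωB97M-V/def2-TZVP//B3LYP-D3(BJ)/def2-SVP in the gas phase goes up by 2.2 kcal/mol, from 47.9 kcal/mol to 50.1 kcal/mol.

Bond orders are Wiberg bond orders in the IAO basis, at B3LYP-D3(BJ)/def2-SVP. The bond to take up from the side of the varied group is H9-C9, and the bond to set against it is C4-H4. The optimised structures answer for each member in turn. H9-C9 at the transition state of the 4-nitrophenyl member, 1.49 Å, and C4-H4, 1.52 Å, are about the same, and C4-H4 and H9-C9 are about equally far along at the transition state of the 4-nitrophenyl member. H9-C9 at the transition state of the bromo member, 1.50 Å, and C4-H4, 1.52 Å, are about the same, and C4-H4 and H9-C9 are about equally far along at the transition state of the bromo member.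

Now the two members side by side: the two members are about the same in the H9-H4 distance, the H9-C9 distance, the C4-H4 distance, the mean share of their change in bond order that the three forming and breaking bonds have made and the synchronicity, all at the transition state. As for the place of the saddle point on the path, the transition state is central in both members.

The end of the step comes next, with the substituted ring and the departed hydrogen molecule relaxed apart. The reaction energy in electronic energy between the separate, relaxed molecules of the two sides at ωB97M-V/def2-TZVP//B3LYP-D3(BJ)/def2-SVP in the gas phase for the 4-nitrophenyl member, 7.2 kcal/mol, is lower than that for the bromo member, 9.4 kcal/mol.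

The energies of the optimisation itself complete the pair of barriers: the barrier in electronic energy above the reactant at its lowest located minimum at B3LYP-D3(BJ)/def2-SVP in the gas phase for the bromo member, 47.5 kcal/mol, is higher than that for the 4-nitrophenyl member, 45.3 kcal/mol.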